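The tert-butyl member: `CC(C)(C)C1([S@@H+:4][SiH2-:3])CC1>>CC(C)(C)C1([S:4][SiH3:3])CC1`

The methyl member: `CC1([S@H+:4][SiH2-:3])CC1>>CC1([S:4][SiH3:3])CC1`

Taken from left to right as drawn, each of the two reactions is a shift of a hydrogen from sulfur to silicon in the Lewis adduct of a silylene with a single thiol molecule, the second half of the insertion into the S-H bond, computed in the gas phase.

The tert-butyl member and the methyl member differ in one group: a tert-butyl group in one and a methyl group in the other, on the same carbon of a three-membered ring. That ring carbon also carries S4 on both sides of each reaction. The changed group therefore stands further off from the reacting atoms, with one carbon between it and S4 and two atoms between it and Si3. On the left-hand side of both reactions stands the adduct: S4 has a positive formal charge and is bonded to H4, the ring carbon and Si3, while Si3 has a negative formal charge and two other hydrogens. On the right-hand side stands a neutral molecule with no formal charges. Si3-H4 is a new bond there, and S4-H4 is lost.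

Neither the kind of energy nor the medium changes: each number is an electronic reaction energy in the gas phase; reactants and products keep the structures optimised at B3LYP-D3(BJ)/def2-SVP, at whichever level their energy is computed; right-hand side less left-hand side, taken between the reactant and the product, each at its lowest located minimum: that is either member's reaction energy; which member has the lower, that is the more negative, reaction energy is said only for differences above 1.0 kcal/mol. The reaction energies at B3LYP-D3(BJ)/def2-SVP are -42.0 kcal/mol (the tert-butyl member) and -43.4 kcal/mol (the methyl member), so that the methyl member lies 1.4 kcal/mol lower. At B3LYP-D3(BJ)/def2-TZVP the reaction energy of the tert-butyl member is -42.2 kcal/mol and that of the methyl member -43.6 kcal/mol; the methyl member's reaction energy is the lower of the two, by 1.4 kcal/mol. Subtracting the tert-butyl member's reaction energy from the methyl member's gives the energy of a formal exchange: the methyl member's reaction forwards, the tert-butyl member's backwards. From B3LYP-D3(BJ)/def2-SVP to B3LYP-D3(BJ)/def2-TZVP, -0.2 kcal/mol is the shift of the tert-butyl member's reaction energy and -0.2 kcal/mol that of the methyl member's; the difference is -1.4 kcal/mol both times: unchanged to the tenth. For this class the count runs over 123 pairs, which draw on 117 reactions: one reaction energy shifts by 0.2 kcal/mol and a pair's difference by 0.2 kcal/mol (median sizes); in eight pairs out of ten the difference changes by 0.5 kcal/mol at most; of 60 pairs with a lower member at B3LYP-D3(BJ)/def2-SVP, that member is still the lower at B3LYP-D3(BJ)/def2-TZVP in 50, the other one in none, and the call is too close in 10; this pair was itself counted for the class. For a pair of the class that was not counted, the difference at B3LYP-D3(BJ)/def2-SVP is kept as the estimate at B3LYP-D3(BJ)/def2-TZVP, with 0.5 kcal/mol either way covering eight cases out of ten; the ranking is kept in 50 of 60 ranked pairs; single reaction energies are shifted no more than differences in this class: 0.2 kcal/mol against 0.2 kcal/mol in the median; agreement between the two settings is counted; the accuracy of either level is a separate matter. The rule holds exactly here: the difference is the same to the tenth at both settings; the ranking is the same both times: the methyl member lies lower at B3LYP-D3(BJ)/def2-SVP and at B3LYP-D3(BJ)/def2-TZVP.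

How often such an estimate holds was counted on some computed cases of the class; for further cases it may hold less often.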